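In `C[CH2:8][OH:9].C/[N:2]=[CH:4]/CC1OCCO1>>C[CH:8]=[O:9].C[NH:2][CH2:4]CC1OCCO1`, carbon C8 of the alcohol carries a methyl group, two hydrogens, one of them H8, and the hydroxyl oxygen O9, which bears H9; in the imine, N2 carries a methyl group, and C4 carries one hydrogen and a methylene group that leads to a ring. As drawn, from left to right, this step is an uncatalysed transfer of two hydrogens from an alcohol to an imine. The alcohol on the left is ethanol, and its partner is an imine whose double bond joins N2 to C4. The ring at the end of the methylene link is a dioxolane, a cyclic acetal of five atoms, three carbons and two oxygens, attached through the carbon that stands between both oxygens. On the right stand acetaldehyde, with C8 as its carbonyl carbon, and a secondary amine, with N2 bonded to its methyl group, to the former H9 and to C4. C4 is now a methylene carbon, with the former H8 beside the hydrogen it carried on the left. On the product side H8-C4 and H9-N2 are new, while H8-C8 and O9-H9 are gone. C8-O9 rises to a double bond, and C4-N2 drops to a single bond. All energies are electronic energies in the gas phase; only the level of the energy changes: the geometries are those of B3LYP-D3(BJ)/def2-SVP; each reaction energy is taken between the separate, relaxed molecules of the two sides. The reaction energy of this step is -6.8 kcal/mol at B3LYP-D3(BJ)/def2-SVP, -5.0 kcal/mol at B3LYP-D3(BJ)/def2-TZVP: the reaction energy shifts by +1.8 kcal/mol. Within the class, over 168 counted steps, shifts run from +1.2 kcal/mol to +3.2 kcal/mol in eight cases of ten, with a median of +2.1 kcal/mol; this step is among those counted and lies inside that span. As to a further step of the class, add 2.1 kcal/mol to the value at B3LYP-D3(BJ)/def2-SVP, and the result estimates its reaction energy at B3LYP-D3(BJ)/def2-TZVP, usually to within 1.1 kcal/mol, as far as that span reaches from the median; it is the shift's spread that the margin measures: how near either level comes to the true value is another matter. For this step the rule yields -6.8 kcal/mol plus 2.1 kcal/mol, that is -4.7 kcal/mol; at B3LYP-D3(BJ)/def2-TZVP the calculation gives -5.0 kcal/mol, a gap of 0.3 kcal/mol, inside the margin.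

How often such an estimate holds was counted on some computed cases of the class; for further cases it may hold less often.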